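`O=[C:6]([CH:9]=[N+:5]=[N-:8])[CH2:3]CC(F)(F)F`

A diazo group and a ketone sit side by side in this molecule. The carbonyl carbon C6 carries its oxygen and has two carbon neighbours: C9 on one side and the methylene carbon C3 on the other. C9 bears one hydrogen and the diazo group, drawn with a positive charge on the inner nitrogen N5 and a negative charge on the end nitrogen N8. Beyond C3 comes one further methylene carbon, and that carbon bears the trifluoromethyl group. The reaction as drawn is `O=[C:6]([CH:9]=[N+:5]=[N-:8])[CH2:3]CC(F)(F)F>>[N:8]#[N:5].O=[C:6]=[CH:9][CH2:3]CC(F)(F)F`. As drawn, from left to right, this step is a Wolff rearrangement.

The reactant is a single open chain, an alpha-diazo ketone, and the right-hand side holds two molecules: nitrogen gas and a ketene. Start at the nitrogen end. C9-N5 breaks, N5 and N8 leave as a free molecule, and N5-N8 rises to a triple bond. Both formal charges of the reactant are gone with that. On the carbon side, C3-C6 breaks and C3-C9 forms, so the chain that hung on the carbonyl carbon now hangs on C9. C6-C9 rises to a double bond, which leaves C6 bearing its oxygen and C9 and no other atom, and C9 bearing its hydrogen and C3. All five changes belong to the same step, with no intermediate drawn between the two sides. The carbonyl oxygen, the further methylene carbon and the trifluoromethyl group keep the bonds they had.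

Both barriers are electronic energies in the gas phase, counted from the reactant at its lowest located minimum, on geometries from B3LYP-D3(BJ)/def2-SVP. This step's barrier is 44.9 kcal/mol at B3LYP-D3(BJ)/def2-SVP and 34.8 kcal/mol at ωB97M-V/def2-TZVP: it moves by -10.1 kcal/mol. Among the 101 steps of its class computed alike the median move is -10.2 kcal/mol; between -11.1 kcal/mol and -8.2 kcal/mol lie eight of ten: this step lies inside that span. The barrier at B3LYP-D3(BJ)/def2-SVP with the class's median added came within 2.0 kcal/mol of the barrier at ωB97M-V/def2-TZVP in eight of ten or more of these steps: allow for as much on a next step of the class. This step's own sum, 34.7 kcal/mol, misses its barrier at ωB97M-V/def2-TZVP by 0.1 kcal/mol: within the allowance; without the median added the miss is 10.1 kcal/mol; this step is itself among the 101 steps counted.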